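How high is the barrier for this step, and how close did a forecast from the structures alone come?

The place to begin is what the forecaster could see. It had the structures, the bonds that change, the level and the medium, and it saw no number from the calculation. Here is the reaction it looked at: `C1[C@@]2([C@H](CCC=C2C)[C@]([C@H](C)[C@@H]1OC(C)=O)(CC/C(C)=C/[C:8](=O)[O-:7])C)C.C[CH2:5][Br:1]>>[C@@]12(C(C)=CCC[C@@H]1[C@@](CC/C(=C/[C:8](=O)[O:7][CH2:5]C)C)([C@@H]([C@H](OC(C)=O)C2)C)C)C.[Br-:1]`.

The change drawn is an SN2 attack on an alkyl halide by a carboxylate.

On the left stands the carboxylate, with O7 on C8, the carboxylate carbon of an unsaturated side chain attached to a large ring skeleton. Beside it stands bromoethane, with Br1 on its methylene carbon C5. On the right stand the ethyl ester and the bromide ion. O7-C5 forms and C5-Br1 breaks.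

From these structures the forecaster reasoned that O7 would attack C5 from the back. It expected bromide to leave from the opposite side. The forecaster judged the carboxylate to be a moderate nucleophile because its charge would be shared over two oxygens and, it mistakenly thought, delocalised slightly by the conjugated alkene, which is attached at C8 and so cannot take up that charge by resonance. It expected bromide to be a good leaving group. The forecaster thought the methyl group on C5 would add a penalty to the approach. It assumed that some charge-stabilising contacts between the partners would be given up at the saddle point. The forecaster inferred its figure for the barrier from these points. The forecaster judged that the step would be exothermic and that the transition state would be somewhat early. The forecaster expected C5-Br1 to be stretched there and O7-C5 to remain well above its final length.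

Now for the calculation.

Energies and structures come from OrbMol v2, which is a neural network potential.

Barriers start from the partners' complex, in gas-phase electronic energy, except where stated.

Take the height of the step first. For this step the calculation yields a barrier that comes to 12.3 kcal/mol. The blind forecast of 18.0 kcal/mol for the barrier came out 5.7 kcal/mol too high. The barrier comes from a single initial conformer.

Next, how far have the bonds changed at the transition state? Here bond orders (Wiberg) and charges are from GFN2-xTB. The computed structure has a bond order of 0.30 for O7-C5 at the saddle, beside a bond order of 0.54 for C5-Br1 and a bond order of 1.37 for C8-O7. The geometry around C5 shows an angle O7-C5-Br1 of 164° at the saddle.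

What about the lengths? On the bromine side, the reactant has C5-Br1 of length 1.98 Å in the path's first minimum. The transition state has C5-Br1 of length 2.42 Å at the saddle. The guess of 2.35 Å for C5-Br1 ended up 0.07 Å too short.

On the oxygen side, the product has an O7-C5 separation of 1.45 Å at the product end of the path. The transition state has O7-C5 measuring 2.11 Å in the transition structure. The guess of 2.05 Å for O7-C5 was 0.06 Å too short. The potential mimics ωB97M-V in def2-TZVPD.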